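`C/[N+:7]([CH2-:2])=[CH:4]\[C:8](C)=O.c1ccc([C:9]#[CH:5])nc1>>C[N:7]1[CH2:2][CH:5]=[C:9](c2ccccn2)[C@@H:4]1[C:8](C)=O`

`CC(=O)/[CH:4]=[N+:7](\C)[CH2-:2].FC(F)(F)[C:9]#[CH:5]>>CC(=O)[C@@H:4]1[N:7](C)[CH2:2][CH:5]=[C:9]1C(F)(F)F`

Taken from left to right as drawn, the one reaction is a 1,3-dipolar cycloaddition of an azomethine ylide to an alkyne and so is the other.

Same in both: the left-hand side holds the one azomethine ylide, and each right-hand side is a single five-membered ring. In that ylide N7 carries a methyl group, a formal plus charge and a double bond to C4, and is joined to the methylene end C2, which has the formal minus charge. C4 holds an acetyl group through C8. The partner is a terminal alkyne, with C9 triple-bonded to C5 and a hydrogen on C5. In the 2-pyridyl member C9 carries a 2-pyridyl group; in the trifluoromethyl member C9 carries a trifluoromethyl group. That is the one change between the members.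

Right-hand side, each member: a neutral ring of N7, C2, C5, C9 and C4. For both reactions, C4-C9 forms and C2-C5 forms. Gone from the left-hand side: the triple bond, with C9-C5 a double bond in the ring; the double bond between N7 and C4, with those atoms singly bonded in the ring; and both formal charges.

The changed group sits directly on C9, an atom whose bonds change, on both sides. On the left-hand side C9 is an alkyne carbon. On the right-hand side it is a ring carbon, with C4 and C5 as its ring neighbours.

The four numbers rest on the structures optimised at B3LYP-D3(BJ)/def2-SVP; both reaction energies are defined alike: the difference between the separate, relaxed molecules of the two sides, with the left-hand side subtracted; neither the kind of energy nor the medium changes: each number is an electronic reaction energy in the gas phase; lower means further towards the negative; at 1.0 kcal/mol or less apart, two reaction energies are too close to call.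

At B3LYP-D3(BJ)/def2-SVP the reaction energy of the 2-pyridyl member is -76.0 kcal/mol and that of the trifluoromethyl member -78.8 kcal/mol; the two differ by 2.8 kcal/mol, with the trifluoromethyl member the lower.

At B3LYP-D3(BJ)/def2-TZVP, -67.9 kcal/mol is computed as the reaction energy of the 2-pyridyl member, -70.3 kcal/mol as that of the trifluoromethyl member: the trifluoromethyl member is lower in reaction energy by 2.4 kcal/mol.

On paper, the trifluoromethyl member's reaction forwards and the 2-pyridyl member's backwards add up to an exchange, whose energy is the trifluoromethyl member's reaction energy less the 2-pyridyl member's.

Between B3LYP-D3(BJ)/def2-SVP and B3LYP-D3(BJ)/def2-TZVP the shifts in reaction energy are +8.1 kcal/mol for the 2-pyridyl member, +8.5 kcal/mol for the trifluoromethyl member; the difference was -2.8 kcal/mol and becomes -2.4 kcal/mol: a change of 0.4 kcal/mol.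

In this class, where 545 pairs of 374 reactions are counted, one reaction energy shifts by 7.3 kcal/mol and a pair's difference by 0.5 kcal/mol (median sizes); in eight pairs out of ten the difference changes by 0.9 kcal/mol at most; of 468 pairs with a lower member at B3LYP-D3(BJ)/def2-SVP, that member is still the lower at B3LYP-D3(BJ)/def2-TZVP in 448, the other one in none, and the call is too close in 20; this pair is part of that count.

If the pair is a new one of this class, take the difference as it stands at B3LYP-D3(BJ)/def2-SVP and use that value at B3LYP-D3(BJ)/def2-TZVP: eight pairs out of ten stay within 0.9 kcal/mol; the lower member stays the lower in 448 of 468 pairs that can be ranked; the 0.5 kcal/mol of a difference compares with 7.3 kcal/mol for a reaction energy on its own: at least double; the 0.9 kcal/mol reflects how the differences scatter, not how accurate either level is.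

This pair: a change of 0.4 kcal/mol in the difference, within the 0.9 kcal/mol that covers eight pairs in ten; at B3LYP-D3(BJ)/def2-SVP as at B3LYP-D3(BJ)/def2-TZVP, the lower reaction energy belongs to the trifluoromethyl member.

How often such an estimate holds was counted on some computed cases of the class; for further cases it may hold less often.

With the geometries unchanged, a better level, ωB97M-V/def2-TZVP, gives reaction energies of -79.1 kcal/mol for the 2-pyridyl member and -81.9 kcal/mol for the trifluoromethyl member.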